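`C/[CH:4]=[CH:2]/[CH:7]=[CH:8]/Cl.FC(F)(F)[CH:9]=[O:6]>>C[C@@H:4]1[CH:2]=[CH:7][C@H:8](Cl)[C@@H:9](C(F)(F)F)[O:6]1`

`C/[CH:4]=[CH:2]/[CH:7]=[CH:8]/C#N.FC(F)(F)[CH:9]=[O:6]>>C[C@H:4]1[CH:2]=[CH:7][C@@H:8](C#N)[C@H:9](C(F)(F)F)[O:6]1`

Taken from left to right as drawn, the one reaction is a hetero-Diels-Alder reaction of a diene with a heterodienophile and so is the other.

Same in the chloro member and the cyano member: the aldehyde partner, with its trifluoromethyl group on C9 and the double bond C9-O6. The left-hand side of each reaction is two separate molecules, this aldehyde and a diene with double bonds C2-C4 and C8-C7, a methyl group on C4 and the varied group on C8. The right-hand side of each is one molecule, a six-membered ring made of O6, C4, C2, C7, C8 and C9. Two bonds are new there, for both members alike: C8-C9 forms, joining the diene end to the aldehyde carbon, and C4-O6 forms, closing the ring through oxygen. Three drawn bonds decrease in order: C9-O6 drops to a single bond, C2-C4 drops to a single bond, and C8-C7 drops to a single bond. C7-C2 rises to a double bond. No pair of atoms joined on the left-hand side comes apart. The one group changed is chlorine in the chloro member and the cyano group in the cyano member. On both sides it stands directly on C8, an atom whose bonds change: a diene end on the left-hand side, a ring carbon bonded to C9 on the right-hand side.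

A reaction energy is, for both members, the difference between the separate, relaxed molecules of the two sides, left-hand side subtracted from right-hand side; what is compared throughout is the electronic reaction energy at B3LYP-D3(BJ)/def2-SVP; reaction energies are ranked with their signs, the more negative being the lower, and not ranked at 1.0 kcal/mol or less apart; in the solvent model no structure is relaxed again: reactants and products stand as optimised in the gas phase. The reaction energies in the gas phase are -33.8 kcal/mol (the chloro member) and -27.3 kcal/mol (the cyano member), so that the chloro member lies 6.5 kcal/mol lower. Taken in a conductor-like polarizable continuum model of toluene, the reaction energy is -33.2 kcal/mol in the chloro member's case and -26.2 kcal/mol in the cyano member's; the difference comes to 7.0 kcal/mol, and the lower value belongs to the chloro member. Run the cyano member's reaction forwards and the chloro member's backwards, on paper: the energy of that exchange is the cyano member's reaction energy less the chloro member's. Putting the conductor-like model of toluene in place of the gas phase shifts the chloro member's reaction energy by +0.6 kcal/mol and the cyano member's by +1.1 kcal/mol; that takes the difference from +6.5 kcal/mol to +7.0 kcal/mol: a change of 0.5 kcal/mol. From 470 reactions of this class 479 pairs were formed and counted: a reaction energy shifts by 1.1 kcal/mol in the median, a difference by 0.3 kcal/mol (sizes only); eight in ten differences change by 0.7 kcal/mol at most; 337 pairs can be ranked in the gas phase, and in the conductor-like model of toluene the ranking is unchanged in 324, reversed in none and lost, as too close, in 13; this pair is part of that count. Given a further pair from this class, no correction is applied: the difference in the gas phase is taken over in the conductor-like model of toluene, and eight times out of ten that misses by 0.7 kcal/mol or less; in 324 of the 337 ranked pairs the lower member stays the same; single reaction energies are shifted at least twice as much, 1.1 kcal/mol against 0.3 kcal/mol in the median; the accuracy of the continuum model is not what these counts test. This pair's own difference changes by 0.5 kcal/mol between the two settings, within the rule's 0.7 kcal/mol; the chloro member stays the lower member, in the gas phase and in the conductor-like model of toluene.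

How often such an estimate holds was counted on some computed cases of the class; for further cases it may hold less often.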